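`CC(=O)/[CH:6]=[N+:2](\C)[CH2-:7].C/[CH:5]=[CH:4]\OC(F)(F)F`

Bonds to make: C6-C4 and C7-C5, in `CC(=O)/[CH:6]=[N+:2](\C)[CH2-:7].C/[CH:5]=[CH:4]\OC(F)(F)F>>CC(=O)[C@H:6]1[N:2](C)[CH2:7][C@@H:5](C)[C@H:4]1OC(F)(F)F`. As drawn, from left to right, this step is a 1,3-dipolar cycloaddition of an azomethine ylide to an alkene.

Reading the drawing for my own later use. In the dipole `CC(=O)/[CH:6]=[N+:2](\C)[CH2-:7]`, N2 is the middle atom: it carries the formal positive charge and a methyl group, and it is bonded to both C6 and C7. C7 is a methylene end with the formal negative charge. C6 holds one hydrogen and the non-reacting carbonyl group, whose carbon also bears a methyl group. The alkene `C/[CH:5]=[CH:4]\OC(F)(F)F` has two ends as well: C4 carries the oxygen of the trifluoromethoxy group, C5 carries a methyl group, and each has one hydrogen. The pairing in the drawing is C6 with C4 and C7 with C5. No bond has to break; C4-C5 and N2-C6 each drop to a single bond. In the drawn product `CC(=O)[C@@H:6]1[C@H:4](OC(F)(F)F)[C@H:5](C)[CH2:7][N:2]1C` there is a five-membered ring with one nitrogen in it. N2 and C7 carry no formal charge there.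

Conventions for these notes: what follows is electronic energy at B3LYP-D3(BJ)/def2-SVP in the gas phase, with each barrier counted from the complex of the two partners, wherever nothing else is named. Also, the bond orders are of Wiberg's kind, in the IAO basis.

Where on the path does the transition state lie? The transition state comes at 42% of the stretch of the path in which the bonds change. Look at the atom pairs C6, C4 and C7, C5 there: 42% into the stretch of the path in which the bonds change, the electronic energy at B3LYP-D3(BJ)/def2-SVP in the gas phase stands at 10.1 kcal/mol above the complex of the two partners; C6-C4 is 2.42 Å long (bond order 0.26), C7-C5 is 2.26 Å long (0.34). In the calculation this transition state is endo, with the methyl group on C5 as the reference group, and s-cis, with respect to the carbonyl group on C6.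

How high is the barrier that the two partners have to pass? The calculation gives a 10.1 kcal/mol barrier above the complex of the two partners, in electronic energy at B3LYP-D3(BJ)/def2-SVP in the gas phase. Beside it stands an 11.9 kcal/mol barrier above the complex of the two partners, in electronic energy at ωB97M-V/def2-TZVP//B3LYP-D3(BJ)/def2-SVP in the gas phase.

How far have the two forming bonds come at the transition state? Early or late is judged here by the bond orders: on average the two forming bonds have come 31% of their way at the transition state (early under 40%, late over 60%), which makes it early; the place on the way, in per cent of the stretch, is a second measure. Along the path the bonds change in one stage.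

Further along, what do C6-C4 and C7-C5 look like? 99% into the stretch of the path in which the bonds change, the electronic energy at B3LYP-D3(BJ)/def2-SVP in the gas phase stands at 29.2 kcal/mol below the complex of the two partners; C6-C4 is 1.74 Å long (bond order 0.86), C7-C5 is 1.59 Å long (0.95). From the point at 99% of that stretch the energy has 9.0 kcal/mol yet to fall to the minimum at the product end of the path. The step has a reaction energy of -38.2 kcal/mol between the minima at the two ends of the path, in electronic energy at B3LYP-D3(BJ)/def2-SVP in the gas phase. With the geometries unchanged, a better level, ωB97M-V/def2-TZVP, gives this step a reaction energy of -47.0 kcal/mol.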